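Two molecules can combine here in two ways. One is the diene `CO[C:8]([CH:5]=[CH2:9])=[CH2:6]`, a chain of four carbons in the sequence C9, C5, C8, C6, with a double bond at each end and a methoxy group on the inner carbon C8. The other reactant is `[CH2:7]=[S:1]`, in which a carbon, C7, and a sulfur, S1, are joined by a double bond. The methoxy group tells the two ends of the diene apart: C6 is bonded to C8, and C9 is bonded to C5. The other reactant also has two different ends. Two different ends on each side give two possible pairings.

The sulfur near inner substituent path is drawn as `CO[C:8]([CH:5]=[CH2:9])=[CH2:6].[CH2:7]=[S:1]>>CO[C:8]1=[CH:5][CH2:9][CH2:7][S:1][CH2:6]1`. Here C9-C7 forms and C6-S1 forms, which places sulfur on C6, the methylene carbon bonded to C8, and gives `COC1=CCCSC1`. The sulfur far from inner substituent path is drawn as `CO[C:8]([CH:5]=[CH2:9])=[CH2:6].[CH2:7]=[S:1]>>CO[C:8]1=[CH:5][CH2:9][S:1][CH2:7][CH2:6]1`. Here C6-C7 forms and C9-S1 forms, which places sulfur on C9, with C5 lying between C9 and C8, and gives `COC1=CCSCC1`.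

Each path makes one new carbon-carbon bond and one new carbon-sulfur bond. Each product is a six-membered ring with one sulfur atom and one carbon-carbon double bond. Read around the ring from C8, the product of the sulfur near inner substituent path runs C5, C9, C7, S1, C6, and that of the sulfur far from inner substituent path runs C5, C9, S1, C7, C6. On both paths C5-C8 rises to a double bond, while C9-C5, C8-C6 and C7-S1 each drop to a single bond. The methoxy group stays on C8 throughout. The fork therefore lies entirely in which end of the diene meets which end of the other reactant.

That leaves several open questions. How long are the two new contacts at each transition state, and how far has each bond come? How high is each barrier? Where does each transition state lie along its path? Do the two products differ in reaction energy?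

Bond orders are Wiberg bond orders in the IAO basis, at B3LYP-D3(BJ)/def2-SVP. Consider the sulfur near inner substituent path. The optimised structure has C9-C7 at 2.26 Å and C6-S1 at 2.53 Å at the transition state of the sulfur near inner substituent path. How far have these two bonds come? C9-C7 has covered 34% of the way to its product bond order, and C6-S1 has covered 32% of the way to its product bond order.

Now the other pairing, in which the partners of C7 and S1 are exchanged. The computed geometry has C6-C7 at 2.22 Å and C9-S1 at 2.74 Å at the transition state of the sulfur far from inner substituent path. Bond orders again give the progress of each new bond: C6-C7 has covered 33% of the way to its product bond order, and C9-S1 has covered 18% of the way to its product bond order.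

The height of the two barriers comes next. Energies are given in electronic energy at ωB97M-V/def2-TZVP//B3LYP-D3(BJ)/def2-SVP in the gas phase and a barrier is counted from the separated molecules, unless something else is named. In the calculation, going from the sulfur far from inner substituent path to the sulfur near inner substituent path raises the barrier in electronic energy above the separated molecules at ωB97M-V/def2-TZVP//B3LYP-D3(BJ)/def2-SVP in the gas phase by 1.5 kcal/mol, from 7.3 kcal/mol to 8.8 kcal/mol. On that comparison, the sulfur far from inner substituent path is favoured over the sulfur near inner substituent path, of the paths computed.

What separates the two transition states? One question is where they stand between the starting structures and the products. Here the transition state is early in both paths. A second question concerns the two new bonds of the sulfur near inner substituent path: does one of them run ahead of the other? In the optimised structure, C9-C7 and C6-S1 are about equally far along at the transition state of the sulfur near inner substituent path.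

The two rings differ in where the sulfur sits, and that raises the question of their energies. For the two sides of each reaction, the reaction energy in electronic energy between the separate, relaxed molecules of the two sides at ωB97M-V/def2-TZVP//B3LYP-D3(BJ)/def2-SVP in the gas phase on the sulfur far from inner substituent path, -48.0 kcal/mol, and that on the sulfur near inner substituent path, -47.4 kcal/mol, are about the same.

Beside all this stands a further pair of barriers, and the barrier in electronic energy above the separated molecules at B3LYP-D3(BJ)/def2-SVP in the gas phase on the sulfur far from inner substituent path, 1.0 kcal/mol, is lower than that on the sulfur near inner substituent path, 2.4 kcal/mol.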